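The reactant `[CH:2]#[C:7][C@@H:9]([O:4][CH:1]=[CH2:5])c1ccccc1F` has one saturated carbon, C9, which carries a hydrogen atom, a fluorophenyl ring with its fluorine ortho to C9, the alkyne carbon C7 and the ether oxygen O4. The alkyne runs from C7 to the terminal carbon C2, which bears one hydrogen atom. On its other side O4 is bonded to a vinyl group: C1 bears one hydrogen atom and the terminal carbon C5 bears two. The reactant is drawn as a single enantiomer at C9. The labelled reaction is `Fc1ccccc1[C@@H:9]([C:7]#[CH:2])[O:4][CH:1]=[CH2:5]>>Fc1ccccc1[CH:9]=[C:7]=[CH:2][CH2:5][CH:1]=[O:4]`. The step drawn here, read from left to right, is a propargyl Claisen-type [3,3]-sigmatropic rearrangement to an allene.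

The six reacting atoms lie along one chain, C2, C7, C9, O4, C1, C5, with C2 and C5 at its two ends. C5-C2 forms and joins these ends, and O4-C9 breaks. C1-O4 rises to a double bond, and C9-C7 rises to a double bond. C5-C1 drops to a single bond, and the triple bond C7-C2 becomes a double bond. At the saddle point the reacting atoms form a ring of six atoms. The fluorophenyl ring is drawn the same on both sides of the reaction and stays bonded to C9.

The product `[O:4]=[CH:1][CH2:5][CH:2]=[C:7]=[CH:9]c1ccccc1F` is an open chain with two new functions: an allene spanning C9, C7 and C2, and an aldehyde at C1. C9 now bears the fluorophenyl ring and one hydrogen atom, and C2 bears one hydrogen atom and the methylene carbon C5. C1 bears one hydrogen atom, C5 and the carbonyl oxygen O4.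

Counted from the reactant at its lowest located minimum: electronic energies, gas phase, geometries from B3LYP-D3(BJ)/def2-SVP throughout. This step's barrier reads 31.4 kcal/mol at M06-2X/def2-TZVP and 30.4 kcal/mol at ωB97M-V/def2-TZVP, a move by -1.0 kcal/mol. The 112 steps of its class computed alike show -1.2 kcal/mol in the median for that change, eight of ten between -1.8 kcal/mol and -0.9 kcal/mol: this step lies inside that span. Add the class's median to a barrier at M06-2X/def2-TZVP: in eight of ten or more of these steps the sum lay within 0.6 kcal/mol of the barrier at ωB97M-V/def2-TZVP; on a next step of the class allow for as much. For this step too the sum came within the allowance: 30.2 kcal/mol, 0.2 kcal/mol from its barrier at ωB97M-V/def2-TZVP; without the median added the miss is 1.0 kcal/mol; this step is itself among the 112 steps counted.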